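`C#CC[C:5](=O)[C:3]#[N:8]`

Look at the ring in which everything happens: C5, C3 and N8, the three reacting atoms that form a ring at the saddle point. Where do they sit in the reactant `C#CC[C:5](=O)[C:3]#[N:8]`? C5 is the carbonyl carbon. It carries the cyano group through C3, and N8 is the outer end of that group. On its other side C5 holds a methylene group that leads on to a terminal alkyne, and that part of the molecule is drawn the same in the product.

What has to happen? Read the product `C#CC[C:5](=O)[N+:8]#[C-:3]`. The carbonyl carbon is now attached to nitrogen. C5-N8 forms and C5-C3 breaks, and the two-atom unit ends up turned round, with a formal positive charge on N8 and a formal negative charge on C3. You can picture the unit swinging past C5, which is how three atoms come to share a ring at the saddle point.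

The saddle point and the minima on both sides of it were optimised at B3LYP-D3(BJ)/def2-SVP; the other two levels are single points on those structures. Before any energy you need the convention: unless something else is named, an energy here is an electronic energy at B3LYP-D3(BJ)/def2-SVP in the gas phase, and a barrier is counted from the minimum at the reactant end of the path.

Now the questions. How high is the climb to that ring? What does each of the other two levels make of it? As for the heights, keeping the structures of the saddle point and of the minima on both sides as B3LYP-D3(BJ)/def2-SVP gave them, the barrier in electronic energy above the minimum at the reactant end of the path in the gas phase is 45.0 kcal/mol at B3LYP-D3(BJ)/def2-SVP, 40.4 kcal/mol at M06-2X/def2-TZVP and 39.9 kcal/mol at ωB97M-V/def2-TZVP.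

And what does the turned-round product cost against the reactant? At the geometry's own level you find a reaction energy in electronic energy between the minima at the two ends of the path at B3LYP-D3(BJ)/def2-SVP in the gas phase that comes to 11.0 kcal/mol. The next level yields a reaction energy in electronic energy between the minima at the two ends of the path at M06-2X/def2-TZVP//B3LYP-D3(BJ)/def2-SVP in the gas phase that comes to 10.4 kcal/mol. The third has a reaction energy in electronic energy between the minima at the two ends of the path at ωB97M-V/def2-TZVP//B3LYP-D3(BJ)/def2-SVP in the gas phase that comes to 10.7 kcal/mol.

Only now the shifts in the barrier, in the same order of levels. Set against B3LYP-D3(BJ)/def2-SVP, M06-2X/def2-TZVP//B3LYP-D3(BJ)/def2-SVP lowers the barrier, counted from the minimum at the reactant end of the path, by 4.6 kcal/mol, both in electronic energy in the gas phase. Set against B3LYP-D3(BJ)/def2-SVP, ωB97M-V/def2-TZVP//B3LYP-D3(BJ)/def2-SVP lowers the barrier, counted from the minimum at the reactant end of the path, by 5.2 kcal/mol, both in electronic energy in the gas phase.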